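The question is which bonds give way in `CN(C)C(=O)c1ccc(-[c:9]2[n:3][n:7][n:5](C)[n:1]2)o1>>CN(C)C(=O)c1ccc([C:9]#[N+:1][N-:5]C)o1.[N:3]#[N:7]`, how far they have stretched at the transition state, and how high the barrier is.

At the sight of the two sides the forecaster thought that the five-membered ring would fall apart and expel N3 and N7 as dinitrogen. As drawn, from left to right, this step is a loss of dinitrogen from a 2,5-disubstituted tetrazole to a nitrile imine.

The ring of `CN(C)C(=O)c1ccc(-[c:9]2[n:3][n:7][n:5](C)[n:1]2)o1` holds C9, N3, N7, N5 and N1 in that sequence. C9 carries the furan ring, and that ring carries the dimethylamide group. N5 carries the methyl group. Two ring bonds break, C9-N3 and N5-N7. N3 and N7 leave as `N#N`, and C9, N1 and N5 stay behind as the chain of `C[N-:5][N+:1]#[C:9]c1ccc(C(=O)N(C)C)o1`. In that product C9-N1 is drawn as a triple bond, with a formal positive charge on N1 and a formal negative charge on N5.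

The forecaster reasoned that the barrier would have to pay for the lost stabilization of the ring and for two sigma bonds breaking at once. It reasoned that the incipient triple bonds would repay this only in part. The forecaster expected the furan and its amide to stabilize the developing nitrile imine somewhat, and it mistakenly thought that the methyl group, which is in fact a weak electron donor, would help the terminal nitrogen accept negative character. For the geometry, the forecaster reasoned that C9-N3 would have to lengthen considerably before C9 could become linear for its triple bond to N1. It concluded that C9-N3 would be the longer of the two breaking bonds at the transition state. N5-N7 was expected to stretch less. The forecaster judged that the stable dinitrogen and the release of gas would keep the transition state from being very late. It pictured both bonds as broken to a like degree and concluded that the transition state would be central.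

Now the calculation, beginning with the carbon-nitrogen bond. The path starts from a C9-N3 distance of 1.36 Å at the reactant end of the path, and the saddle point has a C9-N3 distance of 1.81 Å at the transition state. The forecast of 2.10 Å for C9-N3 is 0.29 Å longer than the calculated value.

The nitrogen-nitrogen bond comes next. Its start is an N5-N7 distance of 1.33 Å at the reactant end of the path, and the optimised saddle point shows an N5-N7 distance of 2.12 Å at the transition state. The forecast of 1.90 Å for N5-N7 is 0.22 Å shorter than the calculated value. The guess that C9-N3 would be the longer of the two breaking bonds does not hold: N5-N7 is longer and has stretched more.

This saddle point has a single imaginary frequency of 429i cm-1. In that motion, of the stretching of the two breaking bonds in the imaginary mode, C9-N3 makes up 78%.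

Energy is the next matter. Energies are given in free energy (low modes after Grimme, 1 M) at PBE0-D3(BJ)/def2-TZVP//B3LYP-D3(BJ)/def2-SVP in the gas phase, unless something else is named, and a barrier is counted from the minimum at the reactant end of the path. The step comes with a 20.5 kcal/mol reaction energy in free energy (low modes after Grimme, 1 M) between the minima at the two ends of the path at PBE0-D3(BJ)/def2-TZVP//B3LYP-D3(BJ)/def2-SVP in the gas phase. The climb to the saddle point comes out as a barrier of 45.8 kcal/mol in free energy (low modes after Grimme, 1 M) above the minimum at the reactant end of the path at PBE0-D3(BJ)/def2-TZVP//B3LYP-D3(BJ)/def2-SVP in the gas phase. The blind forecast of 41.0 kcal/mol for the barrier in free energy (low modes after Grimme, 1 M) above the minimum at the reactant end of the path at PBE0-D3(BJ)/def2-TZVP//B3LYP-D3(BJ)/def2-SVP in the gas phase lies 4.8 kcal/mol under the calculated value.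

What remains is the electronic state of the saddle point. Charges are IAO charges and bond orders are Wiberg bond orders in the IAO basis, at B3LYP-D3(BJ)/def2-SVP. The two breaking bonds stand at a C9-N3 bond order of 0.52 at the transition state and an N5-N7 bond order of 0.35. Within the fragments that stay whole, the same structure has a C9-N1 bond order of 1.82, an N7-N3 bond order of 2.50 and an N1-N5 bond order of 1.44. For the departing pair of atoms, the reactant carries N3 with a charge of -0.21 e at the reactant end of the path and N7 with a charge of -0.10 e. The saddle point carries N3 with a charge of -0.06 e at the transition state and N7 with a charge of -0.05 e.

How far has the step come at this point? C9-N3 has covered 61% of the way to its product bond order, and N5-N7 has covered 73% of the way to its product bond order. The two breaking bonds have made 67% of their change in bond order on average. The structure has a synchronicity of 0.91 at the transition state. Along the path the bonds change in one stage. The blind forecast that the transition state would be central does not hold: this is a late transition state. For steps of this kind the more reliable ωB97M-V/def2-TZVP puts the reaction energy about 5 kcal/mol lower than PBE0-D3(BJ)/def2-TZVP does, which would make it about +16 kcal/mol in free energy for this step.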